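`C=[C:1]([NH2:9])[NH:7][C:8]#N`

N9-C8 forms, N7-C8 breaks and C1-N9 breaks in `C=[C:1]([NH2:9])[NH:7][C:8]#N>>C=[C:1]=[NH:7].N#[C:8][NH2:9]`. This step is classed by the bonds that change in it: a carbon-nitrogen bond forms, two carbon-nitrogen bonds break and a carbon-nitrogen single bond becomes a double bond; the other members are steps that start from one molecule, taken from a public data set and computed anew, that share this pattern. The class takes in which changing bonds share an atom and leaves out all else in a structure; in size the members go up to 10 non-hydrogen atoms.

The reactant is one small open-chain molecule built on C1, a carbon that carries a double bond to a terminal methylene group, the amino nitrogen N9 and the nitrogen N7. N7 bears one hydrogen and links C1 to C8. C8 is the carbon of a cyano group. N9 bears two hydrogens and, as drawn, has C1 as its one bonded heavy atom. N7-C1 rises to a double bond. At the saddle point the reacting atoms C1, N7, C8 and N9 form a ring of four atoms. Two molecules come out of the one. One is the ketenimine `C=[C:1]=[NH:7]`, in which C1 now stands between two double bonds, one to the methylene carbon and one to N7. The other is cyanamide `N#[C:8][NH2:9]`, in which C8 now bears the amino nitrogen N9 in place of N7.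

Gas phase, electronic energies, barriers from the minimum at the reactant end of the path; the geometries come from B3LYP-D3(BJ)/def2-SVP. 70.9 kcal/mol at B3LYP/def2-SVP, 70.4 kcal/mol at B3LYP-D3(BJ)/def2-SVP: this step's barrier moves by -0.5 kcal/mol between the two. The 162 steps of its class computed alike show -0.7 kcal/mol in the median for that change, eight of ten between -1.6 kcal/mol and +0.2 kcal/mol: this step lies inside that span. The class moves by -0.7 kcal/mol in the median, by less than its allowance; on a single step the median may help or not; what carries over to a next step computed alike is the barrier at B3LYP/def2-SVP plus the class's median, with an allowance of 0.9 kcal/mol, as an estimate of the barrier at B3LYP-D3(BJ)/def2-SVP: the sum lay that near in eight of ten or more of the steps counted. This step's own barriers, 70.9 kcal/mol at B3LYP/def2-SVP and 70.4 kcal/mol at B3LYP-D3(BJ)/def2-SVP, differ by 0.5 kcal/mol; adding the median gives 70.2 kcal/mol and leaves 0.2 kcal/mol: within the allowance. The 162 steps counted include this step.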